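Bonds to make and break, read off `[CH:4]#[N+:5][NH-:8].C1CC1[CH:1]=[CH2:7]>>C1CC1[C@@H:1]1[NH:8][N:5]=[CH:4][CH2:7]1`: C4-C7 and N8-C1 have to form, and nothing in the drawn structures breaks outright. The step drawn here, read from left to right, is a 1,3-dipolar cycloaddition of a nitrile imine to an alkene.

The nitrile imine `[CH:4]#[N+:5][NH-:8]` is a chain of three heavy atoms: C4, N5 and N8. C4 is a terminal carbon with one hydrogen and a triple bond to N5. N5 carries the formal plus charge and no hydrogen. N8 carries the formal minus charge and one hydrogen, and a single bond ties it to N5. Both ends of the chain carry hydrogen alone, with no other substituent on either.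

The alkene `[CH2:7]=[CH:1]C1CC1` has its double bond between C1 and C7. C7 is a terminal methylene end with two hydrogens. C1 carries one hydrogen and a cyclopropyl group, the one substituent on any of the reacting atoms. That three-membered ring stands unchanged on both sides of the arrow, and none of its other carbons carries a label.

The pairing as drawn joins the carbon end of the nitrile imine, C4, to the methylene end, C7, and the nitrogen end, N8, to C1, the carbon with the cyclopropyl group. C7-C1 drops to a single bond. C4-N5 is drawn triple on the left and double on the right.

New in the product `[CH:4]1=[N:5][NH:8][C@@H:1](C2CC2)[CH2:7]1` is a five-membered ring of C1, N8, N5, C4 and C7, with no formal charges left. C1 is now a stereocentre bearing hydrogen, the cyclopropyl group, N8 and C7.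

Geometries from B3LYP-D3(BJ)/def2-SVP; on them electronic energies in the gas phase, barriers from the separated molecules. This step's barrier reads 10.1 kcal/mol at B3LYP/def2-SVP and 4.6 kcal/mol at B3LYP-D3(BJ)/def2-SVP, a move by -5.5 kcal/mol. Eight of ten of the 173 steps of its class computed alike show a move between -7.9 kcal/mol and -5.7 kcal/mol, with a median of -6.6 kcal/mol: this step lies over the upper end of that span. The barrier at B3LYP/def2-SVP with the class's median added came within 1.3 kcal/mol of the barrier at B3LYP-D3(BJ)/def2-SVP in eight of ten or more of these steps: allow for as much on a next step of the class. Held against this step: the sum, 3.5 kcal/mol, lies 1.1 kcal/mol from the barrier at B3LYP-D3(BJ)/def2-SVP, 4.6 kcal/mol: inside the allowance.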